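Notes for later. Bonds to be made and broken, read off the drawing: `c1ccc(O[C:3]2=[CH:8][C:6](=[O:2])[C:5](=[O:9])[O:1]2)cc1>>c1ccc(O[C:3]([CH:8]=[C:6]=[O:2])=[O:1])cc1.[C-:5]#[O+:9]`. The step drawn here, read from left to right, is a loss of carbon monoxide from a furan-2,3-dione to an alpha-oxoketene. Two bonds break, O1-C5 and C5-C6, and the product side shows no link between atoms that were unbonded in the reactant. The left side is a single molecule, `[O:2]=[C:6]1[CH:8]=[C:3](Oc2ccccc2)[O:1][C:5]1=[O:9]`, with a five-membered ring that holds one ring oxygen and two neighbouring carbonyl groups. Beyond the ring, the reacting atoms carry a phenoxy group on C3 and a hydrogen on C8. C5 stands between O1 and C6, the two atoms it parts from, and O9 is the oxygen it keeps. Cutting both bonds opens the ring and frees C5 with O9 as the small product, carbon monoxide, `[C-:5]#[O+:9]`. C5-O9 is a double bond in the ring and a triple bond in that product, drawn with a formal minus on C5 and a formal plus on O9. The other product, `[O:2]=[C:6]=[CH:8][C:3](=[O:1])Oc1ccccc1`, is an open chain. O1 is a terminal oxygen there: O1-C3 rises to a double bond, and C3 is the carbonyl carbon of an ester with the phenoxy group. C8-C3 drops to a single bond. C6-C8 rises to a double bond, and C6 is the central carbon of the ketene unit. For both reaction energies the reactant side's energy is taken off the product side's: a difference between the separate, relaxed molecules of the two sides; a single level serves throughout, B3LYP-D3(BJ)/def2-SVP in the gas phase, for geometries and harmonic frequencies too; in this class one molecule becomes two. For this step the calculation gives a reaction energy of 9.8 kcal/mol in electronic energy and of 5.6 kcal/mol with zero-point energy: its correction is -4.2 kcal/mol. Splitting one molecule into two turns some vibrations into free motion; each vibration holds zero-point energy even at absolute zero, and the product side carries less of that energy. Whatever the class, over 8,144 computed steps in which one molecule becomes two, the largest with 24 non-hydrogen atoms, the median correction is -3.8 kcal/mol, four in five from -5.0 kcal/mol to -2.4 kcal/mol; where no class is known, take 3.8 kcal/mol off the electronic reaction energy and keep a margin of 1.4 kcal/mol. Narrowed to this class (350 counted steps) the median correction is -4.3 kcal/mol and four in five fall between -4.5 kcal/mol and -3.9 kcal/mol; the step told here stands inside that range. On a further step of the class the estimate of the reaction energy with zero-point energy is its electronic reaction energy less 4.3 kcal/mol, give or take 0.4 kcal/mol, as far as that range reaches from the median; a margin here is on the correction alone, not on the reaction energy's own accuracy. On this step, by the count of molecules alone, 9.8 kcal/mol less 3.8 kcal/mol gives 6.0 kcal/mol, 0.4 kcal/mol from the computed 5.6 kcal/mol: inside the count's margin of 1.4 kcal/mol. By the class's median, 9.8 kcal/mol less 4.3 kcal/mol, the estimate for this step is 5.5 kcal/mol: a gap of 0.1 kcal/mol to the computed 5.6 kcal/mol, inside the class's margin of 0.4 kcal/mol; here the class's rule comes nearer.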